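The forecaster thought at once of the separated charges on the left of this reaction. As drawn, the reaction is `O([C@:3]([O-:2])(c1c(c2cccnc2s1)O)[NH2+:7]CCC)CC(F)(F)F.[nH:11]1cccc[c:8]1=[O:4]>>[OH:2][C@@:3](OCC(F)(F)F)(c1sc2c(c1O)cccn2)[NH:7]CCC.[OH:4][c:8]1cccc[n:11]1`.

What happens here is a proton relay by way of 2-pyridone that turns a zwitterionic tetrahedral adduct into the neutral one.

What can be read off the drawing? In the substrate, C3 carries the negative O2 and the positive N7, and N7 holds H7. In the pyridone, N11 holds H11 and C8 holds O4. O2-H11 and H7-O4 form, while N7-H7 and N11-H11 break. The products carry no formal charge.

How high should the barrier be? The forecaster reasoned that nothing would screen the charges in the gas phase. It judged the adduct to be very high in energy. Neutralising both charges should be strongly downhill. The forecaster reasoned that the trifluoroethoxy group and the ring hydroxyl would temper the basicity of O2. That should add some real barrier. The forecaster expected the pyridone to bridge both charged sites in a cyclic array. Its contacts should be short in the reactants. Little reorganisation should be needed. The forecaster guessed its barrier from these thoughts.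

Where should the two protons sit at the transition state? The forecaster judged the oxyanion to be the strongest driving element. It reasoned that H11 would move first. It expected H11 to sit largely on O2. The forming O2-H11 bond should be only moderately longer than a normal hydroxyl bond. The forecaster expected O4 to grow more basic as H11 left. That should stretch N7-H7 well beyond its normal length. The stretch should stop short of a full break.

Now the energies.

Both energies and geometries were obtained with the neural network potential OrbMol v2. The measure is gas-phase electronic energy, from the path's first minimum; in that minimum the molecules form one complex.

The reaction comes to a reaction energy of -1.1 kcal/mol, from the first minimum to the last, with the products together as one complex. At this level, and between these complexes, the step is less downhill than the forecaster expected. Next comes a barrier of 6.1 kcal/mol. The blind guess of 2.5 kcal/mol for the barrier was 3.6 kcal/mol too low. A single conformer and arrangement of the partners was followed, and a lower one may exist.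

What do the bonds show? Bond orders are Wiberg values, by GFN2-xTB.

The pyridone bears an N11-H11 distance of 1.04 Å at the reactant end. The next picture shows N11-H11 measuring 1.16 Å at the transition state, beside N11-H11 with a bond order of 0.59. Its partner at O4 has H7-O4 at 1.13 Å at the transition state, with H7-O4 with a bond order of 0.55. The carbon-oxygen bond of the pyridone appears as O4-C8 with a bond order of 1.29, and its counterpart in the substrate appears as O2-C3 with a bond order of 1.17.

And the two bonds on the substrate? The optimised structure gives O2-H11 with a bond order of 0.29 and an O2-H11 distance of 1.34 Å in the transition state. The forecast of 1.12 Å for O2-H11 lay 0.22 Å too short.

The last question concerns the ammonium nitrogen. The substrate bears an N7-H7 distance of 1.05 Å at the reactant end of the path. The next picture shows N7-H7 with a bond order of 0.31 at the saddle point and an N7-H7 distance of 1.40 Å at the saddle point. The guess of 1.20 Å for N7-H7 came out 0.20 Å too short. The guess that H11 would move first did not hold: at the saddle point H7 is further along, and H11 still sits mainly on N11. The potential approximates ωB97M-V/def2-TZVPD. The energy of the saddle point was lowered by three tenths of a kcal/mol, to agree with DFT on similar steps. The electronic energies include no zero-point energy, and a hydrogen moves in this step.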